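`CC/[CH:6]=[CH:3]/[CH:5]=[CH2:8].N#C[C:2]#[CH:1]>>CC[C@@H:6]1[CH:3]=[CH:5][CH2:8][CH:1]=[C:2]1C#N`

`C1CC1/[CH:6]=[CH:3]/[CH:5]=[CH2:8].N#C[C:2]#[CH:1]>>N#C[C:2]1=[CH:1][CH2:8][CH:5]=[CH:3][C@@H:6]1C1CC1`

The two reactions drawn here belong to one class: read from left to right, each is a Diels-Alder reaction with an alkyne as the dienophile.

Same in the ethyl member and the cyclopropyl member: the alkyne, with a hydrogen on C1 and a cyano group on C2, and the four-carbon diene chain running through C8, C5, C3 and C6. C8 is a terminal methylene, and the chain has its double bonds at C8-C5 and C3-C6, the latter drawn trans. Two bonds form in each reaction: C8-C1 and C6-C2. They close a six-membered ring of C8, C5, C3, C6, C2 and C1. As drawn, no bond breaks. C8-C5 drops to a single bond, C3-C6 drops to a single bond, C5-C3 rises to a double bond, and the C1-C2 triple bond ends up as a double bond.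

Note to self, the one change is the group on C6: an ethyl group in the ethyl member, a cyclopropyl group, joined through one ring carbon, in the cyclopropyl member. C6 gains a bond, which puts the varied group directly on a reacting atom. Each product is a ring with double bonds at C5-C3 and C1-C2, a methylene at C8, the cyano group on C2, and a stereocentre at C6 bearing a hydrogen and the varied group, with the three-membered ring of the cyclopropyl member intact.

No structure is optimised anew for either level: the geometries are those of B3LYP-D3(BJ)/def2-SVP; two barriers that lie 1.0 kcal/mol or less apart count as too close to call; electronic energy and the gas phase apply to every barrier here; a barrier means, for both members, the height above the separated molecules. At B3LYP/def2-SVP the calculation gives 17.7 kcal/mol for the ethyl member and 19.4 kcal/mol for the cyclopropyl member; the gap is 1.7 kcal/mol, and the lower barrier is the ethyl member's. The ethyl member comes to a barrier of 10.2 kcal/mol at B3LYP-D3(BJ)/def2-SVP, the cyclopropyl member to one of 10.8 kcal/mol; at 0.6 kcal/mol apart the two are too close to call. The change from B3LYP/def2-SVP to B3LYP-D3(BJ)/def2-SVP moves the ethyl member's barrier by -7.5 kcal/mol and the cyclopropyl member's by -8.6 kcal/mol: the gap (the cyclopropyl member's barrier less the ethyl member's) goes from +1.7 kcal/mol to +0.6 kcal/mol and so moves by 1.1 kcal/mol. Taking the counted pairs of the class together, 215 pairs of 239 reactions, 8.9 kcal/mol is the median size of a barrier's move and 0.4 kcal/mol that of a gap's; eight of ten gaps move by 1.2 kcal/mol or less; 133 of the pairs have a gap that is called at B3LYP/def2-SVP: at B3LYP-D3(BJ)/def2-SVP the order is kept in 114 of these, turned round in none and too close to call in 19; the class's count takes in this pair too. Turning to a further pair of the class, the estimate of the gap at B3LYP-D3(BJ)/def2-SVP is the gap at B3LYP/def2-SVP, to within 1.2 kcal/mol in eight cases of ten; the barriers themselves move at least twice as far: 8.9 kcal/mol in the median against 0.4 kcal/mol; these numbers are on the change of level alone, not on how true either level is. The gap of this pair moves by 1.1 kcal/mol, which lies within the 1.2 kcal/mol that covers eight cases of ten; the ethyl member has the lower barrier at B3LYP/def2-SVP; at B3LYP-D3(BJ)/def2-SVP the two are too close to call.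

How often such an estimate holds was counted on some computed cases of the class; for further cases it may hold less often.

On the same geometries the more reliable ωB97M-V/def2-TZVP gives barriers of 18.4 kcal/mol for the ethyl member and 18.2 kcal/mol for the cyclopropyl member.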